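Start with the groups at the reacting atoms, straight from the drawing: `C[C:5]#[N+:7][N-:2][C:8](c1cccc(C(F)(F)F)c1)=[O:6]>>C[c:5]1[n:7][n:2][c:8](-c2cccc(C(F)(F)F)c2)[o:6]1`. The step drawn here, read from left to right, is a ring closure of an N-acyl nitrile imine to a 1,3,4-oxadiazole. In the reactant, C5 carries a methyl group and is triple-bonded to N7. N7 bears the formal plus charge and has a single bond to N2, which bears the formal minus charge. N2 is bonded to C8, the carbonyl carbon of the acyl group. C8 has O6 as its double-bonded oxygen, and its remaining partner is a phenyl ring with a trifluoromethyl group meta to the point of attachment. Note to self: the atoms to track form an open chain, C5, N7, N2, C8, O6, with O6 at one end and C5 at the other. C5-O6 forms and joins those two ends. The product is a neutral five-membered ring of C5, N7, N2, C8 and O6, with the two nitrogens adjacent and the oxygen flanked by the two carbons. C8-O6 drops to a single bond. N2-C8 rises to a double bond. Written with alternating double bonds, the product has a double bond at C5-N7, where the reactant has a triple bond. The formal charges on N7 and N2 are gone in the product as drawn. Every barrier is taken from the reactant at its lowest located minimum; the geometries are those optimised in the gas phase, and a solvent model enters by single-point energies on them; the barriers told here are electronic energies, all at B3LYP-D3(BJ)/def2-SVP. In the gas phase this step's barrier is 7.3 kcal/mol; in a conductor-like polarizable continuum model of toluene it is 8.0 kcal/mol: a change of +0.7 kcal/mol. Looking at all 134 counted steps of this class, eight of ten shifts lie from +0.3 kcal/mol to +1.0 kcal/mol, around a median of +0.8 kcal/mol; this step, itself counted, lies within that span. Where a further step of this class comes in, the class's rule gives that step's barrier in the conductor-like model of toluene as the one in the gas phase plus 0.8 kcal/mol, the margin being 0.5 kcal/mol, the farthest that the span runs from its median; that margin is on the change of medium alone; at 0.5 kcal/mol the margin is over half of the median's 0.8 kcal/mol: the rule says which way the barrier shifts rather than how far. With this step's own numbers the rule reads 7.3 kcal/mol plus 0.8 kcal/mol, or 8.1 kcal/mol, beside 8.0 kcal/mol computed in the conductor-like model of toluene; the gap, 0.1 kcal/mol, lies inside the margin; without the 0.8 kcal/mol of the rule the gap is 0.7 kcal/mol.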